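`C([C@@H]1OC(N(c2ccc3c(CC[CH2:6][N:3]([CH2:1]3)[C:4]([O:5]C)=[O:2])c2)C1)=O)NC(=O)C`

The part that moves is the carbamate on N3, and the axis is C4-N3. Here is the whole molecule: `C([C@@H]1OC(N(c2ccc3c(CC[CH2:6][N:3]([CH2:1]3)[C:4]([O:5]C)=[O:2])c2)C1)=O)NC(=O)C`

No bond forms or breaks: this is a rotation around the carbon-nitrogen bond in a carbamate. Reading outward from the axis, C4 carries the carbonyl oxygen O2 and the ester oxygen O5, and O5 ends in a methyl group. N3 belongs to the saturated ring fused to the benzene ring, and its ring neighbours are the methylene carbons C1 and C6. They are different carbons: C1 is bonded straight to the aromatic ring, while C6 runs on through further methylene groups before it gets there. On the far side of the benzene ring sits an oxazolidinone, bonded through its nitrogen and carrying an acetamide arm on a methylene link. That end stays out of the story; the ring around N3 is the fixed frame, and the carbonyl with its methoxy end is what swings.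

The drawing leaves plenty open, and start and end look identical on paper. Which ring carbon keeps O2 company at each end? What do C1 and C6 do at the top? Does the axis stretch on the way up, and does N3 stay planar or fold? Do the other bonds at C4 respond? How high is the top, and does either end lie lower?

The source of both energies and geometries is OrbMol v2 (a neural network potential). Start with the sides. The side of O2 is held by C1 in the first minimum and by C6 in the second minimum. A pair of torsions tracks the swing, both starting from O2. At the transition state the torsion angle O2-C4-N3-C6 comes to 65°; it is about 175° in the first minimum and about 0° in the second minimum. In the first minimum the torsion O2-C4-N3-C1 is about 5°, at the saddle point -70°, in the second minimum about -175°. At the saddle point both groups on N3 lean toward O2, one on each face of the carbonyl plane.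

Now the atoms at the axis. C4-N3 goes from 1.35 Å through 1.41 Å at the transition state to 1.36 Å. The angle sum at N3 is 359° in the first minimum, about 340° in the transition structure and 359° in the second minimum. Then the bonds at C4 that point away from the ring. C4-O5 is 1.35 Å in the first minimum, 1.34 Å at the saddle point and 1.35 Å in the second minimum. C4-O2 stays at 1.21 Å throughout.

The potential approximates ωB97M-V with def2-TZVPD. That leaves the energies, which close these notes. The zero is the starting minimum, with gas-phase electronic energy. Crossing from the first minimum to the second takes a barrier of 16.8 kcal/mol. The path started from a single initial conformer. End minus start is 0.1 kcal/mol, too little to call one the lower. Only one of the two paths over the top was followed.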